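Start with the drawing, and read the groups at its reacting atoms: `C[C:3]#[N+:9][CH2-:6].CCS[CH:5]=[CH2:8]>>CCS[C@H:5]1[C:3](C)=[N:9][CH2:6][CH2:8]1`. As drawn, from left to right, this step is a 1,3-dipolar cycloaddition of a nitrile ylide to an alkene. What sits at C3? A methyl group, and a triple bond joins C3 to N9, which carries a formal plus charge. C6 is a methylene end with a formal minus charge. What do you find on the alkene? C5 bears the ethylthio group, and C8 is the terminal methylene end. Now look across to the right-hand side: which bonds are new? You can pick out two bonds that form, C3-C5 and C6-C8. What is gone? Nothing breaks as drawn, but C5-C8 drops to a single bond, and the triple bond at C3 and N9 appears as a double bond. Neither formal charge remains on the right. The product is one molecule, a five-membered ring with one nitrogen atom in it. Its C5 is a stereocentre, drawn with one definite configuration. Everything here is at B3LYP-D3(BJ)/def2-SVP in the gas phase, the geometries and harmonic frequencies too; throughout this class two molecules become one; for both reaction energies the reactant side's energy is taken off the product side's: a difference between the separate, relaxed molecules of the two sides; each species counts as an ideal gas at 1 atm, 298.15 K. This step has an electronic reaction energy of -72.6 kcal/mol; in free energy it stands at -52.3 kcal/mol: a correction of +20.3 kcal/mol. Two molecules end as one, so free motion has turned into vibration: the entropy term alone comes to +15.6 kcal/mol; beside the entropy term stands +4.7 kcal/mol of zero-point energy and thermal enthalpy. Leaving the class aside and counting all 22,021 computed steps in which two molecules become one, none larger than 28 non-hydrogen atoms, the middle one of the corrections is +18.1 kcal/mol; four in five stay between +16.1 kcal/mol and +19.7 kcal/mol; where no class is known, add 18.1 kcal/mol to the electronic reaction energy and keep a margin of 2.0 kcal/mol. That margin comes from the classes counted, most of them cycloadditions, and does not hold for every class: many steps that join two molecules add only about 15 kcal/mol. Among 262 counted steps of this class the median correction is +19.4 kcal/mol; +18.3 kcal/mol to +20.3 kcal/mol holds four in five; this step's own correction lies at the upper end of that range. The reaction energy in free energy of a further step of this class is estimated by its electronic reaction energy plus 19.4 kcal/mol, the margin being 1.1 kcal/mol, as far as that range reaches from the median; neither margin says how accurate a reaction energy is at this level: each measures the spread of the correction. For this step the count of molecules alone leads to -54.5 kcal/mol, the calculation to -52.3 kcal/mol: a gap of 2.2 kcal/mol, outside the count's margin of 2.0 kcal/mol. With the class's median instead, -72.6 kcal/mol plus 19.4 kcal/mol makes -53.2 kcal/mol, 0.9 kcal/mol away from the computed -52.3 kcal/mol, inside the class's margin of 1.1 kcal/mol; the nearer estimate is the class's.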